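`C=C/[CH:9]=[N+:8](/C)[O-:5].C1COC([C:7]#[CH:4])O1`

We have two bonds to make, C9-C4 and O5-C7, and no bond is drawn as broken; the reaction as drawn is `C=C/[CH:9]=[N+:8](/C)[O-:5].C1COC([C:7]#[CH:4])O1>>C=C[C@H:9]1[N:8](C)[O:5][C:7](C2OCCO2)=[CH:4]1`. As drawn, from left to right, this step is a 1,3-dipolar cycloaddition of a nitrone to an alkyne. Let us read the atoms off the board. In the nitrone, C9 carries the vinyl group and a hydrogen, and a double bond joins it to N8. N8 bears the formal plus charge and carries a methyl group and O5, and O5 bears the formal minus charge. In the alkyne, the triple bond runs between C4, the terminal carbon with its hydrogen, and C7, which carries the dioxolane ring. So C9 has to bind C4, and O5 has to bind C7. In the drawing, C9-N8 drops to a single bond, and C4-C7 goes from a triple to a double bond. The new ring of the drawn cycloadduct holds C9, N8, O5, C7 and C4, which makes five atoms, and the dioxolane ring stays on C7.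

Three things stay open for us: where the transition state lies on the way, how high the barrier stands, and where the energy of the path ends up. We should agree on our terms now. Unless the sentence names something else, read every energy as electronic energy at B3LYP-D3(BJ)/def2-SVP in the gas phase and every barrier as measured from the complex of the two partners. The bond orders are of Wiberg's kind, in the IAO basis.

In the calculation, with our eyes on C9-C4 and O5-C7, the point at 1% of the stretch of the path in which the bonds change has an electronic energy at B3LYP-D3(BJ)/def2-SVP in the gas phase of 8.2 kcal/mol above the complex of the two partners, with 2.70 Å for C9-C4 (bond order 0.05), 2.45 Å for O5-C7 (0.06).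

Where does the transition state lie? 43% of the stretch of the path in which the bonds change lies before the transition state. Which distances do C9-C4 and O5-C7 show there? The point at 43% of the stretch of the path in which the bonds change has an electronic energy at B3LYP-D3(BJ)/def2-SVP in the gas phase of 18.3 kcal/mol above the complex of the two partners, with 2.21 Å for C9-C4 (bond order 0.33), 2.04 Å for O5-C7 (0.34). How high is that barrier? We have a barrier that comes to 18.3 kcal/mol above the complex of the two partners, in electronic energy at B3LYP-D3(BJ)/def2-SVP in the gas phase. Beside it stands a barrier that comes to 19.0 kcal/mol above the complex of the two partners, in electronic energy at ωB97M-V/def2-TZVP//B3LYP-D3(BJ)/def2-SVP in the gas phase.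

How far have the bond changes come at the transition state? Judged by how far the bond changes have come at the transition state, 33% on average (under 40% early, over 60% late), the transition state is early; the per cent of the stretch says where it lies on the way, which is another measure. Along the path the bonds change in one stage.

Then we return to C9-C4 and O5-C7, where the point at 97% of the stretch of the path in which the bonds change has an electronic energy at B3LYP-D3(BJ)/def2-SVP in the gas phase of 24.0 kcal/mol below the complex of the two partners, with 1.58 Å for C9-C4 (bond order 0.94), 1.44 Å for O5-C7 (0.98).

At 97% of that stretch the path is not yet at its end: the energy there lies 11.8 kcal/mol above the minimum at the product end of the path. The calculation gives a reaction energy that comes to -35.8 kcal/mol between the minima at the two ends of the path, in electronic energy at B3LYP-D3(BJ)/def2-SVP in the gas phase.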